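What did the forecaster have? It could see the structures, the bonds that change, the level and the medium. Every number of the calculation stayed hidden from it. I begin where it began, with the drawing. The step is `[H]/[N:5]=[CH:9]\C.C1=[CH:8][CH:2]1[CH3:3]>>C[CH:9]([NH2:5])/[CH:8]=C\[CH:2]=[CH2:3]`. Partner A is `[CH3:3][CH:2]1C=[CH:8]1`, which bears H3, C2, C3 and C8, and partner B is `[H]/[N:5]=[CH:9]\C`, which bears N5 and C9.

I read partner A first. Its three-membered ring holds a double bond from C8 to the unlabelled ring carbon. C2 is the saturated ring carbon. It carries the methyl carbon C3, and C3 bears H3. Now partner B. N5 is double-bonded to C9, and C9 carries a methyl group. I commit to the bond changes. Two bonds form, C9-C8 and N5-H3. Two bonds break, C8-C2 and C3-H3. C2-C3 rises to a double bond. C9-N5 drops to a single bond. The three-membered ring is gone in the product, and a conjugated diene stands in its place.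

Now the forecaster's reasoning. The forecaster pictured an ene-type addition through a ring of six atoms. The forecaster reasoned that opening the ring and gaining conjugation would give a large driving force. It concluded that such a driving force should bring an early transition state. The forecaster pictured C9-C8 still long at that point and C8-C2 only partly stretched. The forecaster reasoned that the imine should be somewhat less reactive than a carbonyl enophile. The forecaster then guessed a value for the barrier and a length for each of those two bonds.

Time to turn to the calculation. I need a yardstick for energies. Unless something else is named, an energy here is an electronic energy at ωB97M-V/def2-TZVP on geometries from B3LYP-D3(BJ)/def2-SVP in the gas phase, and a barrier is counted from the complex of the two partners. I take the whole step first. The calculation gives a reaction energy of -46.5 kcal/mol in electronic energy between the minima at the two ends of the path at ωB97M-V/def2-TZVP//B3LYP-D3(BJ)/def2-SVP in the gas phase. Then the climb. The computed path has a barrier of 53.2 kcal/mol in electronic energy above the complex of the two partners at ωB97M-V/def2-TZVP//B3LYP-D3(BJ)/def2-SVP in the gas phase. The blind forecast of 24.0 kcal/mol for the barrier in electronic energy above the complex of the two partners at ωB97M-V/def2-TZVP//B3LYP-D3(BJ)/def2-SVP in the gas phase came out 29.2 kcal/mol too low.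

I move to the geometry. The forming carbon-carbon bond comes up now. The path shows a C9-C8 distance of 1.51 Å at the product end of the path and a C9-C8 distance of 2.34 Å at the transition state. The forecast of 2.15 Å for C9-C8 came out 0.19 Å too short. The ring bond is my next stop. The optimised structures have a C8-C2 distance of 1.51 Å at the reactant end of the path and a C8-C2 distance of 2.04 Å at the transition state. The forecast of 1.90 Å for C8-C2 came out 0.14 Å too short, which counts as a hit.

What about the hydrogen in transit? H3 travels from C3 to N5. For the bond it leaves I find a C3-H3 distance of 1.10 Å at the reactant end of the path and a C3-H3 distance of 1.26 Å at the transition state. For the bond it enters I find an N5-H3 distance of 1.02 Å at the product end of the path and an N5-H3 distance of 1.46 Å at the transition state.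

How far has each bond come? Lengths alone leave me short of a common scale, so I switch to a second measure. Bond orders are Wiberg bond orders in the IAO basis and charges are IAO charges, at B3LYP-D3(BJ)/def2-SVP. I start with the two forming bonds. The bond order of C9-C8 at the transition state, 0.31, and that of N5-H3, 0.33, are about the same. Now the two breaking bonds. The bond order of C3-H3 at the transition state, 0.56, is larger than that of C8-C2, 0.42. What of the two bonds that change order? The saddle point shows a C2-C3 bond order of 1.30 at the transition state and a C9-N5 bond order of 1.60.

I put these on a percentage scale. C9-C8 stands at 31% of its change in bond order, and N5-H3 stands at 35% of its change in bond order. C8-C2 stands at 56% of its change in bond order, and C3-H3 stands at 41% of its change in bond order. At the transition state, C8-C2 is further along than C9-C8. Along the path the bonds change in one stage. The four forming and breaking bonds have made 41% of their change in bond order on average at the transition state. Where on the path does the saddle point stand? The blind forecast that the transition state would be early does not hold: the saddle point is central.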